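`O=[C:5]1[CH2:1][CH:9](Br)[CH2:6]1>>O=[C:5]=[CH2:1].Br[CH:9]=[CH2:6]`

`O=[C:5]1[CH2:1][CH:9](c2ccccc2F)[CH2:6]1>>O=[C:5]=[CH2:1].Fc1ccccc1[CH:9]=[CH2:6]`

One class holds both reactions shown: taken from left to right as drawn, either one is a [2+2] cycloreversion of a cyclobutanone to a ketene and an alkene.

The single change between the two reactions is the group on C9: a bromine atom in the bromo member, a 2-fluorophenyl group in the 2-fluorophenyl member. On the left-hand side of each reaction stands one molecule, a cyclobutanone whose four-membered ring runs through C5, C1, C9 and C6; C5 is the carbonyl carbon, and C9 is the ring carbon bonded to both C1 and C6. On the right-hand side stand two molecules: the ketene, with oxygen, C5 and C1 in a row, which is the same product for both members, and an alkene made of C9 and C6. In both reactions two bonds break, C1-C9 and C6-C5. C1-C5 rises to a double bond, and C9-C6 rises to a double bond. The changed group stands directly on C9, an atom whose bonds change, on the left-hand side in the ring and on the right-hand side in the alkene. In the bromo member bromine is bonded to C9 itself; in the 2-fluorophenyl member a carbon of the six-membered aromatic ring is bonded to C9, and the fluorine is bonded to the adjacent carbon of that ring.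

Only the kind of energy changes; level and medium stay B3LYP-D3(BJ)/def2-SVP and the gas phase; structures are not part of the comparison: reactants and products are those of B3LYP-D3(BJ)/def2-SVP, and so are the harmonic frequencies; either member's reaction energy is a difference between the separate, relaxed molecules of the two sides: right-hand side less left-hand side; a difference of 1.0 kcal/mol or less is too close to call; above that, the lower reaction energy is the more negative or less positive one; free energy is meant at 298.15 K, with each molecule as an ideal gas at 1 atm; two product molecules have more free motion than the one reactant had, and only the free energy counts that gain of entropy. In electronic energy, 27.7 kcal/mol is computed as the reaction energy of the bromo member, 25.0 kcal/mol as that of the 2-fluorophenyl member: a difference of 2.7 kcal/mol, and the 2-fluorophenyl member lies lower. For the reaction energy in free energy the calculation returns 11.5 kcal/mol for the bromo member and 8.5 kcal/mol for the 2-fluorophenyl member; the 2-fluorophenyl member's reaction energy is the lower of the two, by 3.0 kcal/mol. Subtracting the bromo member's reaction energy from the 2-fluorophenyl member's gives the energy of a formal exchange: the 2-fluorophenyl member's reaction forwards, the bromo member's backwards. The bromo member's reaction energy shifts by -16.2 kcal/mol between electronic energy and free energy; the 2-fluorophenyl member's shifts by -16.5 kcal/mol; the difference reads -2.7 kcal/mol in electronic energy and -3.0 kcal/mol in free energy and so changes by 0.3 kcal/mol. For this class the count runs over 49 pairs, which draw on 48 reactions: the median shift of a reaction energy is 16.2 kcal/mol in size, the median change of a difference 0.4 kcal/mol; eight in ten differences change by 0.7 kcal/mol or less; ranking is possible in electronic energy for 38 pairs: in free energy the ranking comes out the same in 38, opposite in none, too close to call in none; the pairs counted for the class include this pair. In the case of one more pair from this class, take the difference as it stands in electronic energy and use that value in free energy: eight pairs out of ten stay within 0.7 kcal/mol; the ranking is kept in 38 of 38 ranked pairs; a difference changes by 0.4 kcal/mol in the median, a reaction energy on its own shifts by 16.2 kcal/mol: at least twice as much; what is measured is the change of the kind of energy, not the error of the harmonic treatment. This pair: a change of 0.3 kcal/mol in the difference, within the 0.7 kcal/mol that covers eight pairs in ten; the ranking is the same both times: the 2-fluorophenyl member lies lower in electronic energy and in free energy.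

How often such an estimate holds was counted on some computed cases of the class; for further cases it may hold less often.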